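What is meant by the barrier of this step, when one saddle point can be quoted as several correct numbers?

The five-membered ring of `CO[c:9]1[cH:8][cH:1]o[cH:2]1` carries a methoxy group on C9, which is bonded to C2, and its ring oxygen stands between C1 and C2. In `CCC(=O)/[CH:5]=[CH:3]\C`, C5 bears the propanoyl group and C3 bears a methyl group. The reaction as drawn is `CO[c:9]1[cH:8][cH:1]o[cH:2]1.CCC(=O)/[CH:5]=[CH:3]\C>>CCC(=O)[C@@H:5]1[C@H:1]2O[C@H:2]([C:9](OC)=[CH:8]2)[C@@H:3]1C`. As drawn, from left to right, this step is a Diels-Alder reaction.

C1-C5 forms and C2-C3 forms, and each of these bonds joins a ring carbon next to the oxygen to a carbon of the open-chain double bond. C5-C3 drops to a single bond, C1-C8 and C9-C2 drop to single bonds, and C8-C9 rises to a double bond, so the methoxy group ends up on a double bond of the bicyclic product. The transition state is endo, with the propanoyl carbonyl group s-cis to the C5-C3 double bond, and its reacting atoms form a ring of six atoms.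

Three questions are open. How high does this saddle point stand above the two molecules? How far does that height move from one kind of energy to the next? And how far does it move when the geometries stay and the level of theory changes?

The setting, unless another is named: electronic energy, ωB97M-V/def2-TZVP//B3LYP-D3(BJ)/def2-SVP, the gas phase, with a barrier measured from the separated molecules. The calculation gives a 13.2 kcal/mol barrier at ωB97M-V/def2-TZVP//B3LYP-D3(BJ)/def2-SVP in the gas phase, in electronic energy, above the separated molecules. With zero-point energy included, the saddle point stands at a 15.0 kcal/mol barrier at ωB97M-V/def2-TZVP//B3LYP-D3(BJ)/def2-SVP in the gas phase, in electronic energy with zero-point energy, above the separated molecules. The enthalpy figure is a 14.2 kcal/mol barrier at ωB97M-V/def2-TZVP//B3LYP-D3(BJ)/def2-SVP in the gas phase, in enthalpy, above the separated molecules. The harmonic free energy comes to a 28.6 kcal/mol barrier at ωB97M-V/def2-TZVP//B3LYP-D3(BJ)/def2-SVP in the gas phase, in free energy (harmonic, 1 atm), above the separated molecules. With the low modes treated after Grimme, the free energy comes to a 29.2 kcal/mol barrier at ωB97M-V/def2-TZVP//B3LYP-D3(BJ)/def2-SVP in the gas phase, in free energy (low modes after Grimme, 1 atm), above the separated molecules.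

The standard state of a free energy for dissolved species is the fixed reference concentration at which each species is counted. On that reference the harmonic treatment gives a 26.7 kcal/mol barrier at ωB97M-V/def2-TZVP//B3LYP-D3(BJ)/def2-SVP in the gas phase, in free energy (harmonic, 1 M), above the separated molecules. The low-mode treatment gives a 27.3 kcal/mol barrier at ωB97M-V/def2-TZVP//B3LYP-D3(BJ)/def2-SVP in the gas phase, in free energy (low modes after Grimme, 1 M), above the separated molecules.

Now the geometries stay and the level of theory changes. On the geometries optimised at B3LYP-D3(BJ)/def2-SVP, the saddle point's and those of the minima on both sides, the barrier in electronic energy above the separated molecules in the gas phase comes to 7.6 kcal/mol at B3LYP-D3(BJ)/def2-SVP, 7.4 kcal/mol at B3LYP-D3(BJ)/6-31G(d), 10.1 kcal/mol at M06-2X/6-31G(d), 13.3 kcal/mol at M06-2X/def2-TZVP and 13.2 kcal/mol at ωB97M-V/def2-TZVP. Pair by pair, with B3LYP-D3(BJ)/def2-SVP as the reference, B3LYP-D3(BJ)/6-31G(d)//B3LYP-D3(BJ)/def2-SVP moves the barrier, counted from the separated molecules, by no more than 0.2 kcal/mol, in electronic energy in the gas phase: the two values count as about the same. Next, with B3LYP-D3(BJ)/def2-SVP as the reference, M06-2X/6-31G(d)//B3LYP-D3(BJ)/def2-SVP gives a barrier, counted from the separated molecules, that is 2.5 kcal/mol higher, in electronic energy in the gas phase. Then, with B3LYP-D3(BJ)/def2-SVP as the reference, M06-2X/def2-TZVP//B3LYP-D3(BJ)/def2-SVP gives a barrier, counted from the separated molecules, that is 5.7 kcal/mol higher, in electronic energy in the gas phase.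

Where does the step lead? The step shows a -12.2 kcal/mol reaction energy at ωB97M-V/def2-TZVP//B3LYP-D3(BJ)/def2-SVP in the gas phase, in electronic energy, between the minima at the two ends of the path. The same minima show a -4.3 kcal/mol reaction energy at B3LYP-D3(BJ)/def2-SVP in the gas phase, in electronic energy, between the minima at the two ends of the path.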